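Read from `COC(=O)c1ccccc1[C:7]1=[CH:10][C:2](=[O:8])[C:3](=[O:5])[O:6]1>>COC(=O)c1ccccc1[C:7]([CH:10]=[C:2]=[O:8])=[O:6].[C-:3]#[O+:5]`, the bonds that have to be broken are O6-C3 and C3-C2, and none has to be made between atoms that were unbonded. As drawn, from left to right, this step is a loss of carbon monoxide from a furan-2,3-dione to an alpha-oxoketene.

The reactant holds a five-membered ring built from O6, C7, C10, C2 and C3. C3 carries the oxygen O5 outside the ring by a double bond and is joined to the ring oxygen O6 and to C2. C2 carries the oxygen O8 outside the ring, also by a double bond, and its other neighbour in the ring is C10. C10 bears the one hydrogen of the five-membered ring and is tied to C7 by the ring's carbon-carbon double bond. C7, joined to O6 and C10, also bears a benzene ring, and the benzene carbon next to that point of attachment carries a methyl ester group. The two carbonyl carbons C2 and C3 are neighbours, and O6 links C3 to C7.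

Both breaking bonds end at C3. With O6-C3 and C3-C2 lost, C3 is bonded to O5 alone, and C3-O5 rises to a triple bond, drawn with a negative formal charge on C3 and a positive one on O5: this pair of atoms is the carbon monoxide. The five-membered ring is open in the other product, and the remaining bond changes lie along O6, C7, C10 and C2. O6-C7 rises to a double bond, making C7 a ketone carbon that still bears the benzene ring. C10-C7 drops to a single bond. C2-C10 rises to a double bond, and C10 keeps its hydrogen. C2, drawn with its double bond to O8 on both sides, now bears two double bonds and no third neighbour: it is the ketene carbon. The benzene ring and the methyl ester group take part in no bond change as drawn.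

Counted from the reactant at its lowest located minimum; in this class one molecule passes through the saddle point; all at B3LYP-D3(BJ)/def2-SVP, geometries and harmonic frequencies too, as an ideal gas at 298.15 K and 1 atm. A Gibbs free energy of activation adds to the electronic barrier the changes in zero-point energy, thermal enthalpy and, times minus the temperature, entropy. The barrier goes from 27.9 kcal/mol in electronic energy to 23.7 kcal/mol in free energy: by -4.2 kcal/mol. The entropy term alone comes to -2.1 kcal/mol: a single molecule keeps its translation and nearly all its rotation on the way to the saddle point. 313 reactions of the class are counted: their median correction is -4.0 kcal/mol, and four of five run from -4.5 kcal/mol to -3.2 kcal/mol; here it lies inside that range. For a further reaction of the class: its electronic barrier less 4.0 kcal/mol, margin 0.8 kcal/mol: enough in at least four of five counted reactions. Here: 27.9 kcal/mol less 4.0 kcal/mol leaves 23.9 kcal/mol, against 23.7 kcal/mol computed: 0.2 kcal/mol apart, inside the margin.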